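One bond has to be made and none has to be broken in `O=[C:7]=[CH:1]/[CH:6]=[CH:8]\[CH:4]=[CH:9]/C1OCCO1>>O=[C:7]1[CH:1]=[CH:6][CH:8]=[CH:4][C@H:9]1C1OCCO1`: C7-C9 closes. C7 is the ketene carbon, with double bonds to the oxygen atom and to C1. C9 stands at the other end of the carbon chain and carries the ring with two oxygen atoms. No bond of that ring changes as drawn, and it stands on both sides of the arrow in the same form.

The drawn bonds of the chain change as well. C7-C1 drops to a single bond, C1-C6 rises to a double bond, C6-C8 drops to a single bond, C8-C4 rises to a double bond, and C4-C9 drops to a single bond. C1, C6, C8 and C4 each keep their one hydrogen atom. C7 has two neighbours on the left of the arrow and three on the right, where it is the carbon of a ring ketone. C9 is a stereocentre in the product as drawn. The ring of the product holds six carbon atoms.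

The step drawn here, read from left to right, is a six-electron ring closure of a dienylketene to a cyclohexa-2,4-dienone.

Two conventions hold for all that comes next. The level is B3LYP-D3(BJ)/def2-SVP in the gas phase and the energies are given in electronic energy, unless something else is named; a barrier is counted from the minimum at the reactant end of the path. Charges are IAO charges and bond orders are Wiberg bond orders in the IAO basis.

The atoms to watch are C7 and C9, and the open questions concern the bond between them. Where does the transition state lie? The transition state lies at 39% of the stretch of the path in which the bonds change.

What is the distance between C7 and C9 at that point, and what is the energy there? At 39% of the stretch of the path in which the bonds change the electronic energy at B3LYP-D3(BJ)/def2-SVP in the gas phase is 11.3 kcal/mol above the minimum at the reactant end of the path, with C7-C9 at 2.22 Å (bond order 0.28).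

How high is the barrier on the way to C7-C9? The climb comes out as a barrier in electronic energy above the minimum at the reactant end of the path at B3LYP-D3(BJ)/def2-SVP in the gas phase that comes to 11.3 kcal/mol. Beside it stands a barrier in electronic energy above the minimum at the reactant end of the path at ωB97M-V/def2-TZVP//B3LYP-D3(BJ)/def2-SVP in the gas phase that comes to 15.5 kcal/mol.

How far has the bond change come at that saddle point? Judged by how far the bond change has come at the transition state, 28% (under 40% early, over 60% late), the transition state is early; the per cent of the stretch says where it lies on the way, which is another measure. The path runs in one stage.

Where in the stretch does C7-C9 pass the middle of its change? C7-C9 reaches half of its change at 54% of the stretch of the path in which the bonds change.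

Toward the close of the stretch, C7 and C9 are the atoms to look at once more. At 96% of the stretch of the path in which the bonds change the electronic energy at B3LYP-D3(BJ)/def2-SVP in the gas phase is 18.3 kcal/mol below the minimum at the reactant end of the path, with C7-C9 at 1.64 Å (bond order 0.89).

At 96% of that stretch the path is not yet at its end: the energy there lies 9.8 kcal/mol above the minimum at the product end of the path. The step has a reaction energy in electronic energy between the minima at the two ends of the path at B3LYP-D3(BJ)/def2-SVP in the gas phase that comes to -28.1 kcal/mol.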